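`COC(=O)c1ccc[c:6]([N:9]=[N+:1]=[N-:3])[n:2]1>>COC(=O)c1ccc[c:6]2[n:9][n:1][n:3][n:2]12`

`c1cc(-c2ccoc2)[n:2][c:6]([N:9]=[N+:1]=[N-:3])c1>>c1cc(-c2ccoc2)[n:2]2[n:3][n:1][n:9][c:6]2c1`

The two reactions drawn here belong to one class: read from left to right, each is an azide-tetrazole ring closure.

The methoxycarbonyl member and the 3-furyl member share one reacting core: a pyridine ring with its ring nitrogen N2 and, bonded to N2, the ring carbon C6, which carries an azide chain. That chain runs from N9 on C6 through N1 to the terminal N3; as drawn, N1 bears a positive charge and N3 a negative one. In each reaction one new bond forms, N2-N3, and no bond breaks. This bond closes a five-membered ring of C6, N9, N1, N3 and N2, made up of four nitrogens and one carbon, and the product is drawn with no formal charges. The product of each reaction is a fused bicycle: the new ring and the six-membered ring share C6 and N2. The one changed group stands on the other ring carbon bonded to N2. In the methoxycarbonyl member, that carbon carries an ester group, a carbonyl carbon bearing a methoxy oxygen. In the 3-furyl member, it carries a furan ring, attached through a carbon with no oxygen neighbour. The group thus sits next to N2, an atom that gains a bond. Each group stays on that carbon in the product.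

The level B3LYP-D3(BJ)/def2-SVP and the gas phase hold for every barrier here; for either member a barrier is the height above the reactant at its lowest located minimum; no lower barrier is named where the two lie within 1.0 kcal/mol; both kinds of energy rest on the geometries computed at B3LYP-D3(BJ)/def2-SVP, and the harmonic frequencies are computed there too; 298.15 K and 1 atm, ideal gas, are the conditions of the free energies.

In electronic energy, the methoxycarbonyl member has a barrier of 20.9 kcal/mol and the 3-furyl member one of 19.6 kcal/mol, a gap of 1.3 kcal/mol with the 3-furyl member as the lower.

The methoxycarbonyl member's barrier stands at 21.3 kcal/mol and the 3-furyl member's at 20.1 kcal/mol in free energy: the two lie 1.2 kcal/mol apart, and the 3-furyl member has the lower barrier.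

Going from electronic energy to free energy, the barrier of the methoxycarbonyl member moves by +0.4 kcal/mol, that of the 3-furyl member by +0.5 kcal/mol; the gap between the two, counted as the 3-furyl member's barrier less the methoxycarbonyl member's, changes from -1.3 kcal/mol to -1.2 kcal/mol, by 0.1 kcal/mol.

Taking the counted pairs of the class together, 424 pairs of 368 reactions, 0.3 kcal/mol is the median size of a barrier's move and 0.1 kcal/mol that of a gap's; eight of ten gaps move by 0.3 kcal/mol or less; 82 of the pairs have a gap that is called in electronic energy: in free energy the order is kept in 79 of these, turned round in none and too close to call in 3; this pair is among those counted.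

For a further pair of this class, what the gap is in electronic energy serves as the estimate in free energy, and 0.3 kcal/mol is what eight of ten keep within; a single barrier is another matter: its median move, 0.3 kcal/mol, is at least twice the gap's, 0.1 kcal/mol; these numbers are on the change of the kind of energy alone, not on how true the harmonic treatment is.

Here the gap moves by 0.1 kcal/mol and so lies within the 0.3 kcal/mol that eight of ten keep; the 3-furyl member has the lower barrier in electronic energy and in free energy alike: the order holds.

How often such an estimate holds was counted on some computed cases of the class; for further cases it may hold less often.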